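`C=C/[CH:2]=[N+:3](/C)[O-:6].COC[N:4]=[CH2:8]`

An ethenyl group and one hydrogen sit on C2 of the nitrone `C=C/[CH:2]=[N+:3](/C)[O-:6]`, and a methyl group sits on N3, which bears the positive formal charge opposite the negative O6. In the imine `COC[N:4]=[CH2:8]`, a methoxymethyl group sits on N4, and C8 is a methylene end. The step as drawn reads `C=C/[CH:2]=[N+:3](/C)[O-:6].COC[N:4]=[CH2:8]>>C=C[C@H:2]1[N:3](C)[O:6][N:4](COC)[CH2:8]1`. As drawn, from left to right, this step is a 1,3-dipolar cycloaddition of a nitrone to an imine. This way round is one of two ways in which these two partners could add; calculation alone does not settle which way such partners take in an experiment. The product side holds one molecule, `C=C[C@@H:2]1[CH2:8][N:4](COC)[O:6][N:3]1C`, a neutral saturated five-membered ring built from C2, N3, O6, N4 and C8. Two bonds are new: C2-C8 forms between the nitrone carbon and the methylene end of the imine, and O6-N4 forms between the nitrone oxygen and the imine nitrogen. C2-N3 drops to a single bond, and C8-N4 drops to a single bond. In the product, C2 carries four different substituents, namely hydrogen, the ethenyl group, N3 and C8, and it is drawn with one configuration. N3 has three single bonds, to the methyl carbon, C2 and O6, and O6 has two single bonds, with neither atom bearing a formal charge. Electronic energies in the gas phase are used throughout; one set of geometries, optimised at B3LYP-D3(BJ)/def2-SVP, serves both levels; by reaction energy is meant the difference between the separate, relaxed molecules of the two sides. This step's reaction energy reads 6.4 kcal/mol at B3LYP-D3(BJ)/def2-SVP and 1.9 kcal/mol at ωB97M-V/def2-TZVP: the reaction energy shifts by -4.5 kcal/mol. Among the 73 steps counted for this class, the shift has a median of -2.9 kcal/mol, eight of ten from -5.4 kcal/mol to -1.5 kcal/mol; this step, not one of those counted, lies inside that span. For a further step in this class, the reaction energy at ωB97M-V/def2-TZVP is estimated as the one at B3LYP-D3(BJ)/def2-SVP less 2.9 kcal/mol, with a margin of 2.5 kcal/mol, that span's farthest reach from its median; it is the shift's spread that the margin measures: how near either level comes to the true value is another matter. This step by the rule: 6.4 kcal/mol less 2.9 kcal/mol comes to 3.5 kcal/mol; at ωB97M-V/def2-TZVP the calculation gives 1.9 kcal/mol; the two values lie 1.6 kcal/mol apart, inside the margin.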